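`COC(=O)[C:7](/[CH:9]=[CH:5]/c1ccc(OC)cc1)=[N+:4]=[N-:1]`

The diazo carbon C7 carries an ester group and the diazo unit of N4 and N1, with N1 as the terminal nitrogen. C7 is also bonded to C9, and C9 is doubly bonded to C5. C5 bears a methoxyphenyl group and one hydrogen. The step as drawn is `COC(=O)[C:7](/[CH:9]=[CH:5]/c1ccc(OC)cc1)=[N+:4]=[N-:1]>>COC(=O)[C:7]1=[CH:9][C@@H:5](c2ccc(OC)cc2)[N:1]=[N:4]1`. C5-N1 forms, C9-C7 rises to a double bond, and C5-C9 and C7-N4 drop to single bonds. The product holds a five-membered ring with two adjacent nitrogens.

The step drawn here, read from left to right, is a 1,5-electrocyclisation of a vinyldiazo compound to a 3H-pyrazole.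

The forecaster reasoned that the ester group would hold the diazo reactant in a well, and that this would raise the barrier. The forecaster expected the methoxy group to assist the closure. The forecaster reasoned that the conjugation of the aryl group with the alkene would be lost on closure. It argued that the new carbon-nitrogen bond would outweigh that loss, and that the ester group would blunt the energy released. The forecaster expected a step that would run downhill.

Barriers are counted from the minimum at the reactant end of the path; unless something else is named they are given in electronic energy, in the gas phase, at ωB97M-V/def2-TZVP//B3LYP-D3(BJ)/def2-SVP. The calculation finds a barrier of 27.5 kcal/mol in electronic energy above the minimum at the reactant end of the path at ωB97M-V/def2-TZVP//B3LYP-D3(BJ)/def2-SVP in the gas phase. The blind forecast of 24.0 kcal/mol for the barrier in electronic energy above the minimum at the reactant end of the path at ωB97M-V/def2-TZVP//B3LYP-D3(BJ)/def2-SVP in the gas phase was 3.5 kcal/mol too low.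

This figure is one of several for the same saddle point. Kinds of energy come first, levels of theory next. Zero-point energy is the vibrational energy that a molecule keeps even at absolute zero. With it included, the climb comes to a barrier of 26.6 kcal/mol in electronic energy with zero-point energy above the minimum at the reactant end of the path at ωB97M-V/def2-TZVP//B3LYP-D3(BJ)/def2-SVP in the gas phase. Enthalpy brings a barrier of 25.9 kcal/mol in enthalpy above the minimum at the reactant end of the path at ωB97M-V/def2-TZVP//B3LYP-D3(BJ)/def2-SVP in the gas phase. Harmonic free energy comes to a barrier of 28.1 kcal/mol in free energy (harmonic, 1 atm) above the minimum at the reactant end of the path at ωB97M-V/def2-TZVP//B3LYP-D3(BJ)/def2-SVP in the gas phase. With the low modes treated after Grimme, the value is a barrier of 27.7 kcal/mol in free energy (low modes after Grimme, 1 atm) above the minimum at the reactant end of the path at ωB97M-V/def2-TZVP//B3LYP-D3(BJ)/def2-SVP in the gas phase. A change of standard state brings a barrier of 28.1 kcal/mol in free energy (harmonic, 1 M) above the minimum at the reactant end of the path at ωB97M-V/def2-TZVP//B3LYP-D3(BJ)/def2-SVP in the gas phase and a barrier of 27.7 kcal/mol in free energy (low modes after Grimme, 1 M) above the minimum at the reactant end of the path at ωB97M-V/def2-TZVP//B3LYP-D3(BJ)/def2-SVP in the gas phase.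

The same geometries can also be taken to other levels. Side by side, the barrier in electronic energy above the minimum at the reactant end of the path in the gas phase, always with the saddle point and the minima on both sides as optimised at B3LYP-D3(BJ)/def2-SVP, comes to 26.6 kcal/mol at B3LYP-D3(BJ)/def2-SVP, 24.7 kcal/mol at B3LYP/6-31G(d), 29.4 kcal/mol at M06-2X/6-311+G(d,p), 27.8 kcal/mol at ωB97X-D/6-311+G(d,p) and 27.5 kcal/mol at ωB97M-V/def2-TZVP. Each entry can also be read as a shift. Going from B3LYP-D3(BJ)/def2-SVP to B3LYP/6-31G(d)//B3LYP-D3(BJ)/def2-SVP, in electronic energy in the gas phase, lowers the barrier, counted from the minimum at the reactant end of the path, by 1.9 kcal/mol. Going from B3LYP-D3(BJ)/def2-SVP to M06-2X/6-311+G(d,p)//B3LYP-D3(BJ)/def2-SVP, in electronic energy in the gas phase, raises the barrier, counted from the minimum at the reactant end of the path, by 2.8 kcal/mol. Going from B3LYP-D3(BJ)/def2-SVP to ωB97X-D/6-311+G(d,p)//B3LYP-D3(BJ)/def2-SVP, in electronic energy in the gas phase, raises the barrier, counted from the minimum at the reactant end of the path, by 1.2 kcal/mol.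

What remains is where the step leads. The step comes with a reaction energy of 6.6 kcal/mol in electronic energy between the minima at the two ends of the path at B3LYP-D3(BJ)/def2-SVP in the gas phase. It ends with a reaction energy of -2.6 kcal/mol in electronic energy between the minima at the two ends of the path at ωB97M-V/def2-TZVP//B3LYP-D3(BJ)/def2-SVP in the gas phase. The blind forecast of -14.0 kcal/mol for the reaction energy in electronic energy between the minima at the two ends of the path at ωB97M-V/def2-TZVP//B3LYP-D3(BJ)/def2-SVP in the gas phase was 11.4 kcal/mol too low.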